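The step as drawn is `C[NH:8][NH:7][CH:6](O)[CH2:1]C>>C/[N:8]=[NH+:7]/[CH-:6]O.C[CH3:1]`: the reactant `C[CH2:1][CH:6](O)[NH:7][NH:8]C` is a hydrazine in which N8 carries a methyl group and the hydrogen H8, while N7 carries one hydrogen and is joined to C6, a carbon bearing a hydroxyl group, one hydrogen and the methylene carbon C1 of an ethyl group. What changes in this step is this: a carbon-hydrogen bond forms, a carbon-carbon bond breaks, a hydrogen-nitrogen bond breaks and a nitrogen-nitrogen single bond becomes a double bond; the class of this step holds steps that start from one molecule, taken from a public data set and computed anew, that share one pattern of such changes with it. Membership goes by the changing bonds and by which of them share an atom, not by what else the molecule bears; the largest member has 10 non-hydrogen atoms. One molecule gives two here. The reacting atoms make up a chain, running from C1 through C6 and N7 to N8, and H8 passes from one end of that chain to the other: the N8-H8 bond breaks and C1-H8 forms. At the same carbon, C6-C1 breaks. C1 departs with its methyl group, and the new bond to H8 completes ethane, `CC`. What is new in the other product, `C/[N:8]=[NH+:7]/[CH-:6]O`, is the nitrogen-nitrogen double bond between N7 and N8. N7 now bears a formal positive charge, and C6, left with no carbon neighbour, bears a formal negative charge, which leaves that product neutral overall.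

Barriers from the minimum at the reactant end of the path, in electronic energy, in the gas phase, on geometries optimised at B3LYP-D3(BJ)/def2-SVP. Between B3LYP-D3(BJ)/def2-SVP and ωB97M-V/def2-TZVP this step's barrier moves by +7.1 kcal/mol: from 64.2 kcal/mol to 71.3 kcal/mol. Its class, 57 steps computed alike, has a median of +7.3 kcal/mol for that change, with eight of ten from +5.9 kcal/mol to +8.8 kcal/mol: this step lies inside that span. For a next step computed alike expect the barrier at ωB97M-V/def2-TZVP within 1.5 kcal/mol of its barrier at B3LYP-D3(BJ)/def2-SVP plus the class's median: of the steps counted, eight of ten or more bear that out. Left as it stands, this step's 64.2 kcal/mol at B3LYP-D3(BJ)/def2-SVP lies 7.1 kcal/mol from its barrier at ωB97M-V/def2-TZVP; once the median is added the distance is 0.2 kcal/mol (the sum: 71.5 kcal/mol): within the allowance. The 57 steps counted include this step.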